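The question is how the step `CC(=O)c1ccc([C:5]2=[CH:1][C@@H:8]([SiH3:2])[CH:6]=[CH:4]2)cc1>>CC(=O)c1ccc([C:5]2=[CH:4][C@H:6]([SiH3:2])[CH:8]=[CH:1]2)cc1` runs, from the bonds that change to the height of its barrier.

The reactant is built on a five-membered carbon ring. The silyl group, with its silicon labelled Si2, sits on the saturated ring carbon C8, which also carries one hydrogen. C8 is flanked by C1 and C6. The drawn double bonds of the ring are C5-C1 and C6-C4, and an aryl ring bearing an acetyl group sits on C5. On the right-hand side Si2 sits on C6, and the aryl ring is still on C5. Comparing the two sides, Si2-C6 forms and Si2-C8 breaks. C5-C1 drops to a single bond and C6-C4 drops to a single bond, while C8-C1 and C4-C5 each rise to a double bond.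

As drawn, from left to right, this step is a [1,5]-sigmatropic shift of a silyl group around a cyclopentadiene ring.

The forecaster reasoned that C5 would be the second carbon of the diene on both sides, so the two ends should lie close in energy. The transition state should then lie midway between the two minima, with silicon bridging the two ring carbons. The forecaster argued that large and polarisable silicon would tolerate such a bridging arrangement well, and it expected a low barrier. One would expect a single stage through that one transition state. The breaking and the making of the bonds to silicon were expected to run in concert with neither leading.

For the calculation, energies are given in electronic energy at B3LYP-D3(BJ)/def2-SVP in the gas phase, unless something else is named, and a barrier is counted from the minimum at the reactant end of the path. Bond orders are Wiberg bond orders in the IAO basis and charges are IAO charges.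

On the climb, the atom to watch is Si2, between C6 and C8: 23% into the stretch of the path in which the bonds change, the electronic energy at B3LYP-D3(BJ)/def2-SVP in the gas phase stands at 7.4 kcal/mol above the minimum at the reactant end of the path; Si2-C6 is 2.41 Å long (bond order 0.14), Si2-C8 is 1.98 Å long (0.71).

Where does the transition state lie? The transition state comes at 50% of the stretch of the path in which the bonds change. The blind forecast that the transition state would be central holds: judged by how far the bond changes have come, the transition state is central.

How high is the barrier? The calculation gives a barrier of 14.1 kcal/mol in electronic energy above the minimum at the reactant end of the path at B3LYP-D3(BJ)/def2-SVP in the gas phase. Beside it stands a barrier of 12.5 kcal/mol in electronic energy above the minimum at the reactant end of the path at ωB97M-V/def2-TZVP//B3LYP-D3(BJ)/def2-SVP in the gas phase. As for the height, the blind forecast of 14.0 kcal/mol for the barrier in electronic energy above the minimum at the reactant end of the path at B3LYP-D3(BJ)/def2-SVP in the gas phase was 0.1 kcal/mol too low, which counts as a hit.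

Do the two bonds to silicon change together or one after the other? The blind forecast that the two bonds would change together along the path is left without a verdict here.

The forecast that the path would run in one stage holds: the path has a single stage.

Down the far side of the saddle point, look again at Si2: 77% into the stretch of the path in which the bonds change, the electronic energy at B3LYP-D3(BJ)/def2-SVP in the gas phase stands at 7.3 kcal/mol above the minimum at the reactant end of the path; Si2-C6 is 1.98 Å long (bond order 0.71), Si2-C8 is 2.41 Å long (0.14).

At 77% of that stretch the path is not yet at its end: the energy there lies 7.5 kcal/mol above the minimum at the product end of the path. The calculation closes with a reaction energy in electronic energy between the minima at the two ends of the path at B3LYP-D3(BJ)/def2-SVP in the gas phase that comes to -0.2 kcal/mol.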